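Notes to self on `N#C[c:9]1[cH:8][cH:5]o[cH:2]1.C1CC1[CH:1]=[O:4]>>N#C[C:9]1=[CH:8][C@H:5]2O[C@@H:2]1[C@@H:1](C1CC1)[O:4]2`. Start with the groups. The furan `N#C[c:9]1[cH:8][cH:5]o[cH:2]1` carries a cyano group on C9, and C9 is joined to the ring carbon C2. The other ring carbon next to the ring oxygen is C5, and its neighbour C8 bears only hydrogen. The aldehyde `[O:4]=[CH:1]C1CC1` has a cyclopropyl group on its carbonyl carbon C1, with O4 as the carbonyl oxygen. C2-C1 forms and C5-O4 forms, giving the bicyclic `N#C[C:9]1=[CH:8][C@@H:5]2[O:4][C@H:1](C3CC3)[C@H:2]1O2`. C1-O4 drops to a single bond. C2-C9 drops to a single bond, as does C8-C5, and C9-C8 rises to a double bond. The reacting atoms make a ring of six at the transition state, and the path is the endo one.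

Without numbers, what height would one give this? The forecaster reasoned that the furan would have to give up its cyclic stabilisation. It reasoned that the carbonyl pi bond would be costly to trade for a sigma bond. The forecaster thought that the cyano group should pull density out of the diene, and that the cyclopropyl group should push up the accepting orbital of the aldehyde. A poor pairing of the partners and a high barrier were expected. The new sigma bonds were expected to repay the losses only narrowly, so the forecaster guessed a reaction slightly downhill.

Convention for everything below: the level is ωB97M-V/def2-TZVP//B3LYP-D3(BJ)/def2-SVP in the gas phase and the energies are given in electronic energy, unless something else is named; a barrier is counted from the separated molecules. The saddle point then comes with a barrier of 28.7 kcal/mol in electronic energy above the separated molecules at ωB97M-V/def2-TZVP//B3LYP-D3(BJ)/def2-SVP in the gas phase. On the height, the blind forecast of 30.0 kcal/mol for the barrier in electronic energy above the separated molecules at ωB97M-V/def2-TZVP//B3LYP-D3(BJ)/def2-SVP in the gas phase was 1.3 kcal/mol too high, which counts as a hit. For product against reactants the calculation finds a 4.5 kcal/mol reaction energy in electronic energy between the separate, relaxed molecules of the two sides at ωB97M-V/def2-TZVP//B3LYP-D3(BJ)/def2-SVP in the gas phase. The blind forecast of -4.0 kcal/mol for the reaction energy in electronic energy between the separate, relaxed molecules of the two sides at ωB97M-V/def2-TZVP//B3LYP-D3(BJ)/def2-SVP in the gas phase was 8.5 kcal/mol too low.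

Now the starting point of the count. With the other zero, the same saddle point has a barrier of 33.3 kcal/mol in electronic energy above the complex of the two partners at ωB97M-V/def2-TZVP//B3LYP-D3(BJ)/def2-SVP in the gas phase. At the level of the geometry, counted from the complex of the two partners the barrier in electronic energy at B3LYP-D3(BJ)/def2-SVP in the gas phase is 5.9 kcal/mol higher than counted from the separated molecules. One caution: in a basis of this size each partner borrows the other's basis functions once the two are close, which lowers the complex and the transition state by a few kcal/mol against the separated molecules (basis-set superposition).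

Next the level, with geometries untouched: with the saddle point and the minima on both sides kept as optimised at B3LYP-D3(BJ)/def2-SVP, the barrier in electronic energy above the separated molecules in the gas phase comes to 27.3 kcal/mol at B3LYP-D3(BJ)/def2-SVP, 26.0 kcal/mol at B3LYP-D3(BJ)/6-31G(d), 29.6 kcal/mol at ωB97X-D/6-311+G(d,p) and 28.7 kcal/mol at ωB97M-V/def2-TZVP. As shifts: set against B3LYP-D3(BJ)/def2-SVP, B3LYP-D3(BJ)/6-31G(d)//B3LYP-D3(BJ)/def2-SVP lowers the barrier, counted from the separated molecules, by 1.2 kcal/mol, both in electronic energy in the gas phase. Going the other way, set against B3LYP-D3(BJ)/def2-SVP, ωB97X-D/6-311+G(d,p)//B3LYP-D3(BJ)/def2-SVP raises the barrier, counted from the separated molecules, by 2.4 kcal/mol, both in electronic energy in the gas phase.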